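In `N#CC[C@H:7]1[CH:8]=[CH:4][CH2:5][O:2][C:3]1=O>>N#CC/[CH:7]=[CH:8]\[CH:4]=[CH2:5].O=[C:3]=[O:2]`, two bonds have to break, C7-C3 and C5-O2. The bonds to be made are three double bonds out of single bonds: C7-C8 rises to a double bond, C4-C5 rises to a double bond and O2-C3 rises to a double bond, while C8-C4 drops to a single bond. Read round the ring, this touches every ring bond of the reactant. That ring has six members, five carbons and one oxygen, and runs from C3 through C7, C8, C4, C5 and O2 back to C3. C3 carries the carbonyl oxygen and O2 links it to C5, so the reactant is a cyclic ester. C7 is the one stereocentre of the ring: it carries a hydrogen and the cyanomethyl group. Cutting C7-C3 and C5-O2 divides the ring into two fragments. One fragment holds C3, O2 and the carbonyl oxygen; with O2-C3 as a second double bond at C3, it is carbon dioxide, `O=[C:3]=[O:2]`. The other holds the chain C7, C8, C4 and C5, which is the diene `[CH2:5]=[CH:4]/[CH:8]=[CH:7]\CC#N`, with its double bonds at C7-C8 and C4-C5 and a single bond at C8-C4. C5, a ring methylene carbon in the reactant, is the methylene end of the diene. C7 ceases to be a stereocentre and, as drawn, bears the cyanomethyl group cis to C4 across C7-C8. Each hydrogen stays on its carbon, and the cyano group stands outside the bonds that change. One saddle point lies between the reactant and the two products. How high does it stand? Energies are electronic, at B3LYP-D3(BJ)/def2-SVP; the barrier is counted from the minimum at the reactant end of the path; each number in a solvent rests on single points at the gas-phase geometries and is set against the gas phase; 0.5 kcal/mol or less counts as about the same. The calculation finds a barrier of 46.8 kcal/mol in the gas phase for this step. In acetonitrile the conductor-like model lowers the barrier by 2.6 kcal/mol and SMD lowers it by 2.4 kcal/mol. In toluene the conductor-like model lowers the barrier by 1.4 kcal/mol and SMD lowers it by 1.1 kcal/mol. In the conductor-like model the barrier comes out 1.2 kcal/mol lower in acetonitrile than in toluene. Charges are IAO charges. The labelled atoms are the ring atoms C7, C8, C4, C5, O2 and C3 of the reactant as drawn, and at them C7-C3 and C5-O2 break, C7-C8, C4-C5 and O2-C3 rise to double bonds, and C8-C4 drops to a single bond. At the transition state the labelled atoms bear about as much charge, signs aside, as at the reactant end of the path. Of every 100 steps computed alike whose labelled atoms bear about as much charge, signs aside, at the transition state, acetonitrile in the conductor-like model lowers the barrier in 48, leaves it about the same in 35 and raises it in 17: this step is one of the 48 with the lower barrier; in SMD acetonitrile lowers this step's barrier.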